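At the reactant end of the path stand two partners, and the reaction as drawn is `C[N-:9][N+:3]#[C:8]C#N.[CH2:2]=[O:6]>>C[N:9]1[N:3]=[C:8](C#N)[O:6][CH2:2]1`. As drawn, from left to right, this step is a 1,3-dipolar cycloaddition of a nitrile imine to a carbonyl group. The nitrile imine is a chain of three atoms with a substituent at each terminus: N9 bears the methyl group and the formal negative charge, N3 in the middle bears the formal positive charge, and C8, joined to N3 by a triple bond as drawn, bears the cyano group. The carbonyl partner holds the double bond O6-C2, with C2 as a methylene end and O6 as a terminal oxygen. The product `C[N:9]1[CH2:2][O:6][C:8](C#N)=[N:3]1` holds a five-membered ring. Read around that ring, the atoms run N9, N3, C8, O6, C2 and back to N9, the methyl group stays on N9 and the cyano group stays on C8. Two bonds form: C8-O6 joins the cyano-bearing carbon to the oxygen, and N9-C2 joins the methylated nitrogen to the methylene end. In the same drawing, O6-C2 drops to a single bond, and C8-N3 goes from a triple bond to a double bond. The nitrile imine thus contributes three ring atoms and the carbonyl partner two.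

Two conventions serve for everything that comes along the path. Unless the sentence names something else, read every energy as electronic energy at B3LYP-D3(BJ)/def2-SVP in the gas phase and every barrier as measured from the complex of the two partners. Charges are IAO charges and bond orders are Wiberg bond orders in the IAO basis. Along the path the bonds change in one stage.

Where on the way does the transition state lie? The transition state is reached at 41% of the stretch of the path in which the bonds change. How far have the bond changes come there? Judged by how far the bond changes have come at the transition state, 26% on average (under 40% early, over 60% late), the transition state is early; the per cent of the stretch says where it lies on the way, which is another measure. How high is the barrier? The calculation gives a barrier that comes to 7.5 kcal/mol above the complex of the two partners, in electronic energy at B3LYP-D3(BJ)/def2-SVP in the gas phase, and beside it stands a barrier that comes to 8.9 kcal/mol above the complex of the two partners, in electronic energy at ωB97M-V/def2-TZVP//B3LYP-D3(BJ)/def2-SVP in the gas phase. The pairs to look at along the path are C8 with O6 and N9 with C2: once 41% of the stretch of the path in which the bonds change lies behind, the electronic energy at B3LYP-D3(BJ)/def2-SVP in the gas phase has come to 7.5 kcal/mol above the complex of the two partners; C8-O6 measures 2.13 Å (bond order 0.23), N9-C2 measures 2.13 Å (0.32). Then the same pairs come up again: once 75% of that stretch lies behind, the energy has come to -11.1 kcal/mol; C8-O6 measures 1.71 Å (bond order 0.71), N9-C2 measures 1.80 Å (0.74). Even so, the point at 75% of that stretch is not the path's end: its energy stands 36.4 kcal/mol above the minimum at the product end of the path. The step comes with a -47.5 kcal/mol reaction energy between the minima at the two ends of the path, in electronic energy at B3LYP-D3(BJ)/def2-SVP in the gas phase. With the geometries unchanged, a better level, ωB97M-V/def2-TZVP, gives this step a reaction energy of -56.7 kcal/mol.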